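Read from left to right, `c1coc(/[CH:2]=[CH:1]/[CH:7]=[CH2:9])c1.CC(=O)/[CH:8]=[CH:5]/Cl>>CC(=O)[C@@H:8]1[CH2:9][CH:7]=[CH:1][C@H:2](c2ccco2)[C@H:5]1Cl` asks for two new bonds, C9-C8 and C2-C5. No bond is drawn as broken outright. C8-C5, C9-C7 and C1-C2 each drop to a single bond, and C7-C1 rises to a double bond.

C9 is the methylene end of the chain that carries the furan ring on C2. C8 bears the acetyl group and C5 the chlorine. In the product C8, C9, C7, C1, C2 and C5 stand in a ring of six carbons, with one double bond in it, C7-C1. As drawn, from left to right, this step is a Diels-Alder reaction.

Where was the saddle point found? It and the minima on both sides were optimised at B3LYP-D3(BJ)/def2-SVP, and every other level here is a single point on those geometries. The saddle point is endo, with the acetyl carbonyl group s-cis to the C8-C5 double bond, and the reacting atoms in it form a ring of six atoms. Here the level is B3LYP-D3(BJ)/def2-SVP in the gas phase, energies are told in electronic energy and a barrier is measured from the separated molecules, save where something else is named.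

How much does the barrier of this saddle point depend on the level? Take one change of basis set to begin with: in electronic energy in the gas phase, the change from B3LYP-D3(BJ)/def2-SVP to B3LYP-D3(BJ)/6-31G(d)//B3LYP-D3(BJ)/def2-SVP moves the barrier, counted from the separated molecules, by 0.2 kcal/mol: the two values count as about the same. Next stands a change of functional on an unchanged basis set: in electronic energy in the gas phase, the change from B3LYP-D3(BJ)/def2-SVP to PBE0-D3(BJ)/def2-SVP//B3LYP-D3(BJ)/def2-SVP lowers the barrier, counted from the separated molecules, by 1.9 kcal/mol. The remaining two levels change functional and basis set at once. For one of them, in electronic energy in the gas phase, the change from B3LYP-D3(BJ)/def2-SVP to ωB97M-V/def2-TZVP//B3LYP-D3(BJ)/def2-SVP raises the barrier, counted from the separated molecules, by 6.1 kcal/mol. For the other, in electronic energy in the gas phase, the change from B3LYP-D3(BJ)/def2-SVP to ωB97X-D/def2-TZVP//B3LYP-D3(BJ)/def2-SVP raises the barrier, counted from the separated molecules, by 8.6 kcal/mol.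

What, then, is the barrier at each level, taken in that order? On the geometries optimised at B3LYP-D3(BJ)/def2-SVP, the saddle point's and those of the minima on both sides, the barrier in electronic energy above the separated molecules in the gas phase comes to 11.5 kcal/mol at B3LYP-D3(BJ)/def2-SVP, 11.7 kcal/mol at B3LYP-D3(BJ)/6-31G(d), 9.6 kcal/mol at PBE0-D3(BJ)/def2-SVP, 17.6 kcal/mol at ωB97M-V/def2-TZVP and 20.1 kcal/mol at ωB97X-D/def2-TZVP.

What does the whole step come to in energy at each level? For the level of the geometries, the calculation finds a reaction energy that comes to -38.6 kcal/mol in electronic energy between the separate, relaxed molecules of the two sides at B3LYP-D3(BJ)/def2-SVP in the gas phase. The change of basis set brings a reaction energy that comes to -38.1 kcal/mol in electronic energy between the separate, relaxed molecules of the two sides at B3LYP-D3(BJ)/6-31G(d)//B3LYP-D3(BJ)/def2-SVP in the gas phase. The change of functional on an unchanged basis set brings a reaction energy that comes to -48.2 kcal/mol in electronic energy between the separate, relaxed molecules of the two sides at PBE0-D3(BJ)/def2-SVP//B3LYP-D3(BJ)/def2-SVP in the gas phase. One of the remaining two levels gives a reaction energy that comes to -43.0 kcal/mol in electronic energy between the separate, relaxed molecules of the two sides at ωB97M-V/def2-TZVP//B3LYP-D3(BJ)/def2-SVP in the gas phase. The other gives a reaction energy that comes to -40.0 kcal/mol in electronic energy between the separate, relaxed molecules of the two sides at ωB97X-D/def2-TZVP//B3LYP-D3(BJ)/def2-SVP in the gas phase.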